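`COB(OC)[C:2]1=[CH:11][C@H:1]2[O:9][C:6](=O)[C@:8]1(C(F)(F)F)[CH:10]=[CH:4]2>>O=[C:6]=[O:9].COB(OC)[c:2]1[c:8](C(F)(F)F)[cH:10][cH:4][cH:1][cH:11]1`

`COB(OC)[C:2]1=[CH:11][C@H:1]2[O:9][C:6](=O)[C@:8]1(Cl)[CH:10]=[CH:4]2>>O=[C:6]=[O:9].COB(OC)[c:2]1[c:8](Cl)[cH:10][cH:4][cH:1][cH:11]1`

The two reactions shown share their class: either one, taken from left to right as drawn, is a retro-Diels-Alder loss of carbon dioxide from the bicyclic adduct of a 2-pyrone and an alkyne.

The trifluoromethyl member and the chloro member share one bicyclic skeleton, with C1 and C8 as its bridgeheads and a dimethoxyboryl group on C2. Three bridges join the bridgeheads: one through C11 and C2, one through C4 and C10, and a lactone bridge through O9 and C6, where C6 also bears a carbonyl oxygen. This single molecule is the left-hand side of each reaction. The right-hand side holds two molecules: carbon dioxide, built from C6, O9 and the carbonyl oxygen, and a benzene ring bearing the boryl group. Two bonds break, C8-C6 and C1-O9. O9-C6 rises to a double bond. The carbons C1, C11, C2, C8, C10 and C4 form a six-membered ring on both sides. C8-C10, C8-C2, C4-C1 and C1-C11, drawn single on the left-hand side, gain double-bond character in the benzene ring, and C2-C11 and C10-C4, drawn double on the left-hand side, become bonds of that ring. The one group changed stands on C8: a trifluoromethyl group in the trifluoromethyl member, a chloro group in the chloro member. On the left-hand side it is attached directly to an atom that loses a bond, and C1, another such atom, lies further off at the opposite bridgehead. On the right-hand side it is on the ring carbon next to C2 and opposite C1.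

Lower means more negative or less positive, and a lower member is named only where the two differ by more than 1.0 kcal/mol; only the level changes; the reaction energies stay electronic and in the gas phase; the same structures, those optimised at B3LYP-D3(BJ)/def2-SVP, are used at both levels; a reaction energy is, for both members, the difference between the separate, relaxed molecules of the two sides, left-hand side subtracted from right-hand side.

The trifluoromethyl member has a reaction energy of -47.0 kcal/mol at M06-2X/def2-TZVP, the chloro member one of -48.3 kcal/mol; the chloro member's reaction energy is the lower of the two, by 1.3 kcal/mol.

The reaction energies at ωB97M-V/def2-TZVP are -44.3 kcal/mol (the trifluoromethyl member) and -45.5 kcal/mol (the chloro member), so that the chloro member lies 1.2 kcal/mol lower.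

The chloro member's reaction energy less the trifluoromethyl member's equals the energy of an exchange on paper, in which the chloro member's reaction runs forwards and the trifluoromethyl member's backwards.

The shifts from M06-2X/def2-TZVP to ωB97M-V/def2-TZVP are +2.7 kcal/mol (the trifluoromethyl member) and +2.8 kcal/mol (the chloro member); that takes the difference from -1.3 kcal/mol to -1.2 kcal/mol: a change of 0.1 kcal/mol.

Within the class (329 counted pairs from 247 reactions), a pair's difference changes by a median of 0.2 kcal/mol, against 2.7 kcal/mol for a reaction energy alone, both as sizes; in eight pairs out of ten the change is 0.3 kcal/mol or less; a lower member is named at M06-2X/def2-TZVP in 245 pairs; at ωB97M-V/def2-TZVP that member stays lower in 231, gives way in none, and the call is too close in 14; this pair is one of the pairs counted for the class.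

On a further pair from this class, take the difference at ωB97M-V/def2-TZVP to be its value at M06-2X/def2-TZVP: within 0.3 kcal/mol of that value eight times out of ten; of the 245 ranked pairs the ranking survives in 231; a difference changes by 0.2 kcal/mol in the median, a reaction energy on its own shifts by 2.7 kcal/mol: at least twice as much; agreement between the two settings is counted; the accuracy of either level is a separate matter.

Held against that rule, this pair's difference changes by 0.1 kcal/mol, within the rule's 0.3 kcal/mol; the ranking is the same both times: the chloro member lies lower at M06-2X/def2-TZVP and at ωB97M-V/def2-TZVP.

How often such an estimate holds was counted on some computed cases of the class; for further cases it may hold less often.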